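Let us write the step on the board: `CCC(=O)c1ccc([C:6]#[N+:3][S-:9])cc1.[CH:7]#[CH:1]>>CCC(=O)c1ccc(-[c:6]2[n:3][s:9][cH:1][cH:7]2)cc1`. Seeing these structures, the forecaster thought of a high-energy dipole and a triple bond that would end up in a stable five-membered ring. The step drawn here, read from left to right, is a 1,3-dipolar cycloaddition of a nitrile sulfide to an alkyne. Partner A is `CCC(=O)c1ccc([C:6]#[N+:3][S-:9])cc1`, which bears N3, C6 and S9, and partner B is `[CH:7]#[CH:1]`, which bears C1 and C7.

We read the drawing slowly. C6 sits on a benzene ring, opposite a propanoyl group. C6 is joined to N3 by a triple bond, and S9 stands at the end of that chain. N3 carries the formal positive charge and S9 the formal negative one. In partner B a triple bond joins C7 and C1. Two bonds form, C6-C7 and S9-C1. On the right we see a five-membered ring holding one nitrogen and one sulfur.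

The forecaster reasoned that such a step should run strongly downhill. From that it concluded that the transition state should be early, with both new bonds still distant from their final lengths. For the height of the climb the forecaster judged the dipole reactive and expected acetylene to be an unactivated partner. It reasoned that orbital overlap and the bending of the linear dipole would govern the barrier, and it settled on a free-energy figure above the complex of the two partners. The forecaster expected the two new bonds to be unequal at the saddle point. It argued that C6 was a small hard carbon end, so C6-C7 should be the more advanced of the two. S9 was thought to be a large soft atom with a bigger covalent radius, and S9-C1 should stay the longer contact.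

Now we turn to the calculation. The level is ωB97M-V/def2-TZVP//B3LYP-D3(BJ)/def2-SVP in the gas phase and the energies are given in free energy (low modes after Grimme, 1 atm), unless something else is named; a barrier is counted from the complex of the two partners.

We begin with the frontier orbitals of the two partners. Partner A has the HOMO of partner A at -6.0 eV at B3LYP-D3(BJ)/def2-SVP and the LUMO of partner A at -2.7 eV at B3LYP-D3(BJ)/def2-SVP. Partner B has the HOMO of partner B at -8.0 eV at B3LYP-D3(BJ)/def2-SVP and the LUMO of partner B at 1.0 eV at B3LYP-D3(BJ)/def2-SVP. Which pair of orbitals stands closer? The gap from the HOMO of partner B to the LUMO of partner A at B3LYP-D3(BJ)/def2-SVP, 5.3 eV, is smaller than the gap from the HOMO of partner A to the LUMO of partner B at B3LYP-D3(BJ)/def2-SVP, 7.0 eV.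

Next we ask what the bending costs. Each partner has to pay for the shape it takes at the saddle point. The electronic distortion energy of partner B at B3LYP-D3(BJ)/def2-SVP in the gas phase, 5.4 kcal/mol, is smaller than that of partner A, 12.9 kcal/mol. Then we write the whole balance on the board. The 12.9 kcal/mol of electronic energy to distort partner A, the 5.4 kcal/mol of electronic energy to distort partner B and the electronic interaction energy of -11.9 kcal/mol between them add up to the barrier of 6.4 kcal/mol in electronic energy above the separated molecules at B3LYP-D3(BJ)/def2-SVP in the gas phase.

We move to free energy and to the complex as the starting point, where the calculation has a barrier of 16.5 kcal/mol in free energy (low modes after Grimme, 1 atm) above the complex of the two partners at ωB97M-V/def2-TZVP//B3LYP-D3(BJ)/def2-SVP in the gas phase. The blind forecast of 20.0 kcal/mol for the barrier in free energy (low modes after Grimme, 1 atm) above the complex of the two partners at ωB97M-V/def2-TZVP//B3LYP-D3(BJ)/def2-SVP in the gas phase came out 3.5 kcal/mol too high.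

Let us also look at the step as a whole. For it we write down a reaction energy of -77.8 kcal/mol in free energy (low modes after Grimme, 1 atm) between the minima at the two ends of the path at ωB97M-V/def2-TZVP//B3LYP-D3(BJ)/def2-SVP in the gas phase. And how does the path get there? Along the path the bonds change in one stage.

Now the geometry, and we take the carbon-carbon contact to begin with. On the board we mark C6-C7 at 1.44 Å at the product end of the path. The optimised structure has C6-C7 at 2.28 Å at the transition state. The forecast of 2.25 Å for C6-C7 came out 0.03 Å too short, which counts as a hit.

Now the sulfur end, where we mark S9-C1 at 1.72 Å at the product end of the path. Then we find S9-C1 at 2.77 Å at the transition state. The forecast of 2.55 Å for S9-C1 came out 0.22 Å too short.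

Lengths are one ruler and bond orders are another. Charges are IAO charges and bond orders are Wiberg bond orders in the IAO basis, at B3LYP-D3(BJ)/def2-SVP. The bond order of C6-C7 at the transition state, 0.24, and that of S9-C1, 0.22, are about the same. For the two triple bonds of the drawing we have C6-N3 with a bond order of 2.14 at the transition state and C7-C1 with a bond order of 2.70. Across the two partners, partner A has given up 0.03 e of charge at the transition state, and partner B has taken up 0.03 e of charge at the transition state.

How far have the new bonds come? C6-C7 stands at 20% of its change in bond order at the transition state, and S9-C1 stands at 17% of its change in bond order. At the transition state, C6-C7 and S9-C1 are about equally far along. The two forming bonds have made 18% of their change in bond order on average at the transition state. The blind forecast that the transition state would be early holds: the saddle point is early.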